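On seeing `N[NH:7][NH:4][CH2:2][CH:8]=O`, the forecaster pictured the formyl carbon C8 moving from C2 over to N7 in a single event. That is what the drawn structures ask for. N7-C8 forms, C2-C8 breaks, N7-N4 breaks, and the fragments left over are `[NH:4]=[CH2:2]` and `N[NH:7][CH:8]=O`. The reacting atoms N7, N4, C2 and C8 make a ring of four atoms at the transition state.

The forecaster reasoned that a four-centre shift of this kind would be electronically disfavoured. It reasoned that poor orbital overlap for cleaving two sigma bonds at once should keep the barrier up. Against that, the forecaster thought the lone pair on N7 could attack the carbonyl carbon C8 as the ring closes. It expected the terminal amino group on N7 to push electron density into that attack, and it expected the same group to help N4 as it leaves. From this balance the forecaster guessed its barrier. For the geometry, the forecaster expected the new N7-C8 contact to be long but already engaged. It expected N7-N4 to be clearly stretched from its starting length. The forecaster judged that the saddle point would involve much bond reorganisation, so it guessed a central transition state.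

Now the calculation, geometry to begin with. The optimised saddle point has N7-C8 at 1.60 Å at the transition state, and the same bond ends as N7-C8 at 1.35 Å at the product end of the path. On that distance, the blind forecast of 2.05 Å for N7-C8 at the transition state was 0.45 Å too long. The nitrogen-nitrogen bond starts as N7-N4 at 1.41 Å at the reactant end of the path and stands as N7-N4 at 2.00 Å at the transition state. The forecast of 1.95 Å for N7-N4 was 0.05 Å too short, which counts as a hit. For completeness I note the carbon-carbon bond too: C2-C8 at 1.52 Å at the reactant end of the path, then C2-C8 at 1.78 Å at the transition state.

Next question: how high is the saddle point? Conventions for my own later reference: the level is ωB97M-V/def2-TZVP//B3LYP-D3(BJ)/def2-SVP in the gas phase and the energies are given in electronic energy, unless something else is named; a barrier is counted from the minimum at the reactant end of the path. The climb comes out as a 60.7 kcal/mol barrier in electronic energy above the minimum at the reactant end of the path at ωB97M-V/def2-TZVP//B3LYP-D3(BJ)/def2-SVP in the gas phase. Regarding this height, the blind forecast of 44.0 kcal/mol for the barrier in electronic energy above the minimum at the reactant end of the path at ωB97M-V/def2-TZVP//B3LYP-D3(BJ)/def2-SVP in the gas phase was 16.7 kcal/mol too low. The products end of the path gives a reaction energy in electronic energy between the minima at the two ends of the path at ωB97M-V/def2-TZVP//B3LYP-D3(BJ)/def2-SVP in the gas phase that comes to -23.7 kcal/mol.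

Finally, how far along are the bonds at the top? A note on definitions: the charges are IAO charges and the bond orders are of Wiberg's kind, in the IAO basis, at B3LYP-D3(BJ)/def2-SVP. Bond by bond, N7-C8 has made 60% of its change in bond order at the transition state, N7-N4 has made 58% of its change in bond order, and C2-C8 has made 37% of its change in bond order. The bond that stays in the imine fragment shows a C2-N4 bond order of 1.28. In the calculation, on average the three forming and breaking bonds stand at 51% of their change in bond order. As to where the saddle point lies, the blind forecast that the transition state would be central holds: the saddle point is central.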